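What is the barrier of this step in two kinds of calculation, and what do I allow for on a next step of its kind?

Let us start with what the drawing shows. On one side stands carbonic acid, `[O:6]=[C:5](O)O`: C5 bears two hydroxyl groups and a double bond to O6. On the other stands ethoxyamine, `C[CH2:9][O:2]N`: O2 is bonded to the methylene carbon C9 of an ethyl group and to an amino group. The reaction as drawn is `O[C:5](O)=[O:6].C[CH2:9][O:2]N>>C[CH2:9][O:6][C:5](O)(O)[O:2]N`. The bonds that change in this step: two carbon-oxygen bonds form, a carbon-oxygen bond breaks and a carbon-oxygen double bond becomes a single bond; the members of its class, steps that start from two molecules, drawn from a public data set and recomputed here, share this pattern. In the steps of one class the same bonds change and the same ones share an atom; the members have at most 10 non-hydrogen atoms.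

Now take the step at its atoms. At the methylene carbon, C9-O2 breaks and C9-O6 forms, which puts the ethyl group on O6. At the central carbon of the acid, O2-C5 forms and C5-O6 drops to a single bond. At the saddle point the reacting atoms O2, C5, O6 and C9 form a ring of four atoms. In the product, C5 bears four oxygens: the two hydroxyl groups, O6 with its ethyl group, and O2 with its amino group.

Geometries from B3LYP-D3(BJ)/def2-SVP; on them electronic energies in the gas phase, barriers from the separated molecules.

The barrier of this step: 70.1 kcal/mol at B3LYP/def2-SVP; 64.8 kcal/mol at B3LYP-D3(BJ)/def2-SVP; the move, -5.3 kcal/mol.

The 102 steps of its class computed alike show -4.5 kcal/mol in the median for that change, eight of ten between -6.0 kcal/mol and -3.7 kcal/mol: this step lies inside that span.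

Add the class's median to a barrier at B3LYP/def2-SVP: in eight of ten or more of these steps the sum lay within 1.5 kcal/mol of the barrier at B3LYP-D3(BJ)/def2-SVP; on a next step of the class allow for as much.

With nothing added this step's barriers at B3LYP/def2-SVP and at B3LYP-D3(BJ)/def2-SVP lie 5.3 kcal/mol apart; the sum with the median, 65.6 kcal/mol, is 0.8 kcal/mol off, within the allowance.

This step is itself among the 102 steps counted.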